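Which groups sit on or next to the reacting atoms of `C[C:8](/[CH:1]=[N:2]/c1ccc(Cl)cc1)=[N+:3]=[N-:4]>>C[c:8]1[cH:1][n:2](-c2ccc(Cl)cc2)[n:4][n:3]1`?

The step drawn here, read from left to right, is a ring closure of an alpha-diazoimine to a 1,2,3-triazole.

What stands on the left? One open-chain molecule, with two units joined through the C1-C8 bond. One unit is an imine: C1 carries one hydrogen and is double-bonded to N2, and N2 carries a para-chlorophenyl group. The other unit is a diazo group on C8, and C8 also carries a methyl group. Within the diazo group, the inner nitrogen N3 bears a formal positive charge and the end nitrogen N4 a formal negative one.

What stands on the right? One molecule again, a triazole drawn with no formal charges. Its ring has five atoms: C8, C1, N2, N4 and N3.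

Which bond is new? N2-N4 forms, and it joins the imine nitrogen to the end of the diazo group. No pair of atoms bonded on the left is parted on the right.

Which drawn bonds change their order? N2-C1 drops to a single bond. C1-C8 rises to a double bond. C8-N3 drops to a single bond.

The geometries, the harmonic frequencies and the energies all come from one level, B3LYP-D3(BJ)/def2-SVP in the gas phase; both reaction energies are taken between the minima at the two ends of the path, the reactant side's energy being taken off the product side's; the class is one in which one molecule becomes another; free energies are for ideal gases at 298.15 K, each species at 1 atm. The electronic reaction energy of this step, -20.5 kcal/mol, becomes -17.2 kcal/mol in free energy: the correction amounts to +3.3 kcal/mol. The correction splits into +1.2 kcal/mol from zero-point energy and thermal enthalpy and +2.1 kcal/mol from the entropy term. Over 550 computed steps of every class in which one molecule becomes another (up to 23 non-hydrogen atoms), the correction has a median of +0.7 kcal/mol, and four in five lie between -1.8 kcal/mol and +3.6 kcal/mol; a step of an unknown class can go by this: add 0.7 kcal/mol to its electronic reaction energy, give or take 2.9 kcal/mol. Within the class, over 38 counted steps, the correction has its median at +3.4 kcal/mol; +2.9 kcal/mol to +3.9 kcal/mol holds four of five; the step told here stands inside that range. The class's rule gives a further step's reaction energy in free energy as its electronic reaction energy plus 3.4 kcal/mol, give or take 0.5 kcal/mol (how far that range reaches from its median); neither margin says how accurate a reaction energy is at this level: each measures the spread of the correction. For this step the coarser estimate is -19.8 kcal/mol, the computed value -17.2 kcal/mol: 2.6 kcal/mol away, inside the coarser rule's margin of 2.9 kcal/mol. With the class's median instead, -20.5 kcal/mol plus 3.4 kcal/mol makes -17.1 kcal/mol, 0.1 kcal/mol away from the computed -17.2 kcal/mol, inside the class's margin of 0.5 kcal/mol; the nearer estimate is the class's.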